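Notes to self, starting from the groups at the reacting atoms in the drawn reaction: `Fc1cc(F)cc(/[N:5]=[CH:6]/[C:9]2=[C:7]([CH3:4])CCC2)c1>>Fc1cc(F)cc([NH:5]/[CH:6]=[C:9]2/CCC[C:7]2=[CH2:4])c1`. The step drawn here, read from left to right, is a [1,5] sigmatropic shift of hydrogen from a methyl group, cis to the imine carbon and facing the lone pair of nitrogen, to the nitrogen of a 1-azadiene, giving a dienamine. The hydrogen donor is C4, a methyl carbon carrying H4 and attached to C7. C7 is one alkene carbon of a cyclopentene, a ring of five carbons, and it is double-bonded to C9. Apart from C4 and C9, C7 has one ring methylene group as its neighbour. C9 also bears a ring methylene group, and its third substituent is the imine carbon C6. C6 carries one hydrogen and is double-bonded to N5. The hydrogen acceptor, N5, bears a phenyl ring with two fluorines, each meta to the ring carbon attached to N5. The chain from donor to acceptor runs C4, C7, C9, C6, N5: five atoms joined by alternating bonds, with the double bonds at C7-C9 and C6-N5. H4 is the atom that changes partners: H4-C4 breaks and H4-N5 forms. Along the chain, C4-C7 rises to a double bond, C7-C9 drops to a single bond, C9-C6 rises to a double bond, and C6-N5 drops to a single bond. New in the product are the N-H bond and two exocyclic double bonds on neighbouring ring carbons: C7 now bears a methylene end, C4, and C9 bears C6. N5 now carries the former H4, the fluorinated phenyl ring and C6. Barriers from the reactant at its lowest located minimum, in electronic energy, in the gas phase, on geometries optimised at B3LYP-D3(BJ)/def2-SVP. At B3LYP/def2-SVP this step's barrier is 29.8 kcal/mol, at B3LYP-D3(BJ)/def2-SVP 28.7 kcal/mol: a move by -1.1 kcal/mol. Over 193 steps of the class, computed alike, that change has a median of -0.7 kcal/mol; its middle eight tenths run from -1.4 kcal/mol to -0.4 kcal/mol: this step lies inside that span. The barrier at B3LYP-D3(BJ)/def2-SVP of a next step computed alike is estimated by its barrier at B3LYP/def2-SVP with the class's median added, give or take 0.7 kcal/mol: it held in eight of ten or more of these steps. With nothing added this step's barriers at B3LYP/def2-SVP and at B3LYP-D3(BJ)/def2-SVP lie 1.1 kcal/mol apart; counting the median in, the sum is 29.1 kcal/mol, the distance 0.4 kcal/mol: within the allowance. This step is one of the 193 steps counted.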